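The reaction `CCC[C:7](=[O:4])[CH:3]=[C:9]=[O:5].CO[C:6]#[CH:10]>>CCC[c:7]1[o:4][c:6](OC)[cH:10][c:9](=[O:5])[cH:3]1` has two bonds to make, O4-C6 and C9-C10, and none to break outright. The step drawn here, read from left to right, is a [4+2] cycloaddition of an alpha-oxoketene with an alkyne to a 4H-pyran-4-one. The alpha-oxoketene `CCC[C:7](=[O:4])[CH:3]=[C:9]=[O:5]` is an open chain of the four atoms O4, C7, C3 and C9. C7 is a ketone carbon, doubly bonded to O4 and carrying a propyl group. C3 bears one hydrogen and is doubly bonded to C9, the ketene carbon, which also has a double bond to O5. The alkyne `[CH:10]#[C:6]OC` has its triple bond between C6 and C10. C6 carries a methoxy group through the ether oxygen, and C10 is the terminal carbon with one hydrogen. The new O4-C6 bond joins the ketone oxygen to the methoxy-bearing carbon, and the new C9-C10 bond joins the ketene carbon to the hydrogen-bearing end of the alkyne. In a drawing with localised bonds, O4-C7 drops to a single bond, C3-C9 drops to a single bond, C7-C3 rises to a double bond, and C6-C10 is a double bond in place of the triple bond. The product `CCC[c:7]1[cH:3][c:9](=[O:5])[cH:10][c:6](OC)[o:4]1` has a six-membered ring of O4, C6, C10, C9, C3 and C7, with O5 outside the ring on C9. One level serves throughout, B3LYP-D3(BJ)/def2-SVP, and the energies are electronic; every structure stays as optimised in the gas phase; a solvent model changes the energy alone; a barrier is counted from the separated molecules. In the gas phase this step's barrier is 3.2 kcal/mol; in a conductor-like polarizable continuum model of acetonitrile it is 6.3 kcal/mol; that makes a shift of +3.1 kcal/mol. With 277 steps of this class counted, the median of the shifts is +2.6 kcal/mol, and +1.4 kcal/mol to +3.3 kcal/mol is the span of eight in ten; this step belongs to those counted and lies within that span. As for a further step of this class, add 2.6 kcal/mol to its barrier in the gas phase to estimate the one in the conductor-like model of acetonitrile, in most cases within 1.2 kcal/mol, the span's greatest distance from the median; such a margin leaves the continuum model's own error aside. Worked through for this step, 3.2 kcal/mol plus 2.6 kcal/mol equals 5.8 kcal/mol; computed in the conductor-like model of acetonitrile, the barrier is 6.3 kcal/mol, and that leaves 0.5 kcal/mol, inside the margin; with nothing added the gap would be 3.1 kcal/mol.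

How often such an estimate holds was counted on some computed cases of the class; for further cases it may hold less often.

On the same geometries the more reliable ωB97M-V/def2-TZVP gives this step a gas-phase barrier of 10.7 kcal/mol.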